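How high is the barrier of this step, how is it corrected, and what margin do I keep on a further step of the same sort?

Let us start from the drawing, `C/C=[CH:5]\[NH:2][CH:8]=[O:1]>>[H]/[N:2]=[CH:8]/[O:1]/[CH:5]=C\C`. The reactant is a formamide whose nitrogen carries a propenyl group. N2 bears a hydrogen, the formyl carbon C8 and the alkene carbon C5. C8 bears one hydrogen and a double bond to O1. C5 bears one hydrogen and is double-bonded to a carbon that holds the methyl group, drawn cis to N2.

A carbon-oxygen bond forms, a carbon-nitrogen bond breaks, a carbon-nitrogen single bond becomes a double bond and a carbon-oxygen double bond becomes a single bond: this step and the other members of its class, steps that start from one molecule, taken from two public data sets and computed anew, share this pattern of bonds. Of a structure only the changing bonds, and which of them have an atom in common, decide on membership; 10 non-hydrogen atoms is the largest member's size.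

In this molecule those changes fall on four bonds between the labelled atoms. C5-O1 forms between the alkene carbon and the carbonyl oxygen. C5-N2 breaks, which takes the alkene carbon off the amide nitrogen. C8-N2 rises to a double bond, and C8-O1 drops to a single bond. At the saddle point the reacting atoms C5, N2, C8 and O1 form a ring of four atoms. What results is a formimidate, with the propenyl group now on O1 and N2 bearing only its hydrogen beside C8.

The two barriers are taken from the minimum at the reactant end of the path; one level serves throughout, B3LYP-D3(BJ)/def2-SVP, for geometries and harmonic frequencies too; free energies are for an ideal gas at 1 atm, 298.15 K; in this class one molecule passes through the saddle point. Three terms lead from the electronic barrier to the free energy of activation: zero-point energy, thermal enthalpy, and minus the temperature times the entropy, each as a change. This step's barrier is 67.4 kcal/mol in electronic energy and 64.8 kcal/mol in free energy: a correction of -2.6 kcal/mol. Taken alone the entropy term amounts to -0.2 kcal/mol; with one molecule, translation is kept and rotation nearly so, and what changes is vibration. Counted over 111 of the class's steps, the correction has a median of -2.3 kcal/mol; the middle four fifths reach from -3.1 kcal/mol to -1.1 kcal/mol; the step told here lies inside that range. Taking 2.3 kcal/mol off the electronic barrier of each of these steps gave the one in free energy to within 1.2 kcal/mol in at least four cases in five: the margin to keep. Applied here the rule yields 65.1 kcal/mol, the calculation 64.8 kcal/mol; that leaves 0.3 kcal/mol, which is inside the margin.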